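Fork to keep straight: `O=[C:6]=[C:2](F)F` and `Fc1ccccc1C[C:7]#[CH:1]` are the same starting structures on both paths, and what differs is which alkyne carbon bonds to which carbon of the other molecule.

Reading the labels carefully, in the first molecule C6 is the carbonyl carbon, carrying the oxygen, and C2 carries the two fluorines. In the second, C1 is the terminal alkyne carbon with its hydrogen, and C7 is the substituted one, carrying the methylene group that links to the fluorophenyl ring.

The unsubstituted carbon to carbonyl carbon path is `O=[C:6]=[C:2](F)F.Fc1ccccc1C[C:7]#[CH:1]>>O=[C:6]1[C:2](F)(F)[C:7](Cc2ccccc2F)=[CH:1]1`: C6-C1 forms and C2-C7 forms, giving `O=C1C=C(Cc2ccccc2F)C1(F)F`. The substituted carbon to carbonyl carbon path is `O=[C:6]=[C:2](F)F.Fc1ccccc1C[C:7]#[CH:1]>>O=[C:6]1[C:2](F)(F)[CH:1]=[C:7]1Cc1ccccc1F`: C6-C7 forms and C2-C1 forms, giving `O=C1C(Cc2ccccc2F)=CC1(F)F`.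

Both products are four-membered rings with a ketone, a difluorinated carbon and a ring double bond. The difference is the position of the fluorobenzyl arm. Bonding C7 to C2 leaves the arm beside the two fluorines, and bonding C7 to C6 leaves it beside the carbonyl. On either path C2-C6 drops to a single bond and C1-C7 drops to a double bond.

Open questions for these notes: how long are the two new bonds at each transition state? How high is each barrier? Which new bond has come further, the one at C6 or the one at C2? And do the two products differ in energy?

Distances come up front. The optimised structure on the path to `O=[C:6]1[CH:1]=[C:7](Cc2ccccc2F)[C:2]1(F)F` has 2.77 Å for C2-C7 and 1.94 Å for C6-C1 at the transition state of the unsubstituted carbon to carbonyl carbon path. The saddle point on the path to `O=[C:6]1[C:7](Cc2ccccc2F)=[CH:1][C:2]1(F)F` shows 2.74 Å for C2-C1 and 1.90 Å for C6-C7 at the transition state of the substituted carbon to carbonyl carbon path.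

Energies now. What follows is electronic energy at ωB97M-V/def2-TZVP on geometries from B3LYP-D3(BJ)/def2-SVP in the gas phase, with each barrier counted from the complex of the two partners, wherever nothing else is named. In the calculation, the barrier in electronic energy above the complex of the two partners at ωB97M-V/def2-TZVP//B3LYP-D3(BJ)/def2-SVP in the gas phase on the unsubstituted carbon to carbonyl carbon path, 11.2 kcal/mol, and that on the substituted carbon to carbonyl carbon path, 11.5 kcal/mol, are about the same. Put as a gap, the barrier in electronic energy above the complex of the two partners at ωB97M-V/def2-TZVP//B3LYP-D3(BJ)/def2-SVP in the gas phase of the substituted carbon to carbonyl carbon path and that of the unsubstituted carbon to carbonyl carbon path lie 0.3 kcal/mol apart, which counts as about the same. For the verdict, the unsubstituted carbon to carbonyl carbon path and the substituted carbon to carbonyl carbon path lie too close to name a winner.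

Back to the bonds at the two saddle points, with one convention to note: bond orders are Wiberg bond orders in the IAO basis, at B3LYP-D3(BJ)/def2-SVP. Which of the new bonds has moved on further? C6-C1 is further along than C2-C7 at the transition state of the unsubstituted carbon to carbonyl carbon path. On the other orientation, at the transition state of the substituted carbon to carbonyl carbon path, C2-C1 is less advanced than C6-C7.

Where along the path do the saddle points stand? Here the transition state is early in both paths. Set side by side, the two paths are about the same in the mean share of their change in bond order that the two forming bonds have made and the synchronicity, all at the transition state.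

The products remain to be compared. Computed from end to end, the reaction energy in electronic energy between the minima at the two ends of the path at ωB97M-V/def2-TZVP//B3LYP-D3(BJ)/def2-SVP in the gas phase on the unsubstituted carbon to carbonyl carbon path, -69.2 kcal/mol, and that on the substituted carbon to carbonyl carbon path, -68.5 kcal/mol, are about the same.

A last check for later is the barrier from the calculation that made the geometries. The calculation has a 9.0 kcal/mol barrier in electronic energy above the complex of the two partners at B3LYP-D3(BJ)/def2-SVP in the gas phase on the unsubstituted carbon to carbonyl carbon path. Beside it stands a 9.3 kcal/mol barrier in electronic energy above the complex of the two partners at B3LYP-D3(BJ)/def2-SVP in the gas phase on the substituted carbon to carbonyl carbon path.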